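Student: What happens, bond by bond, when nitrous oxide adds to this terminal alkyne?

Tutor: Let us begin at the reactant end, with the two molecules as drawn, and read off everything the structures offer. The reaction is `[N-:4]=[N+:6]=[O:5].COc1ccccc1C[C:8]#[CH:2]>>COc1ccccc1C[c:8]1[n:4][n:6][o:5][cH:2]1`. The step drawn here, read from left to right, is a 1,3-dipolar cycloaddition of nitrous oxide to an alkyne.

Nitrous oxide is `[N-:4]=[N+:6]=[O:5]`, a chain of three atoms with N6 in the middle, N4 at one end and O5 at the other. The formal positive charge lies on N6 and the formal negative charge on N4. The alkyne is `COc1ccccc1C[C:8]#[CH:2]`. Its triple bond joins C2, which carries the hydrogen, to C8, which carries the methylene link to the benzene ring. The methoxy group stands on the ring carbon next to the one that bears this link.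

The product `COc1ccccc1C[c:8]1[n:4][n:6][o:5][cH:2]1` has a new ring of five atoms: C8, N4, N6, O5 and C2. Two bonds form, O5-C2 and N4-C8. Each end of the three-atom chain is now joined to one carbon of the former triple bond: O5 to C2, which keeps its hydrogen, and N4 to C8, which keeps its methylene link. The benzene ring and the methoxy group are drawn alike on both sides of the arrow.

Two conventions now, as the walk along the path needs them. Here the level is B3LYP-D3(BJ)/def2-SVP in the gas phase, energies are told in electronic energy and a barrier is measured from the complex of the two partners, save where something else is named. Bond orders are Wiberg bond orders in the IAO basis. The path has a single stage.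

Look at the two pairs of atoms that the new bonds join, O5 with C2 and N4 with C8. Once 26% of the stretch of the path in which the bonds change lies behind, the electronic energy at B3LYP-D3(BJ)/def2-SVP in the gas phase has come to 27.6 kcal/mol above the complex of the two partners; O5-C2 measures 2.19 Å (bond order 0.22), N4-C8 measures 2.13 Å (0.27).

Where does the transition state lie? 33% of the stretch of the path in which the bonds change lies before the transition state.

How high is it? The calculation puts the climb at a 28.2 kcal/mol barrier above the complex of the two partners, in electronic energy at B3LYP-D3(BJ)/def2-SVP in the gas phase. Beside it stands a 31.9 kcal/mol barrier above the complex of the two partners, in electronic energy at ωB97M-V/def2-TZVP//B3LYP-D3(BJ)/def2-SVP in the gas phase.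

How far have the bond changes come there? Judged by how far the bond changes have come at the transition state, 27% on average (under 40% early, over 60% late), the transition state is early; the per cent of the stretch says where it lies on the way, which is another measure.

Now return to O5-C2 and N4-C8 on the other side of the transition state. Once 50% of the stretch of the path in which the bonds change lies behind, the electronic energy at B3LYP-D3(BJ)/def2-SVP in the gas phase has come to 23.2 kcal/mol above the complex of the two partners; O5-C2 measures 1.96 Å (bond order 0.50), N4-C8 measures 1.86 Å (0.62).

From the point at 50% of that stretch the energy has 64.2 kcal/mol yet to fall to the minimum at the product end of the path. The calculation gives a -41.0 kcal/mol reaction energy between the minima at the two ends of the path, in electronic energy at B3LYP-D3(BJ)/def2-SVP in the gas phase.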